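`CS[C:9]([O:5][CH2:1][C:2](c1ccc([N+](=O)[O-])cc1)=[CH2:6])=[S:3]`

The ring of atoms in which the bonds change runs from S3 through C9, O5, C1, C2 and C6 back to S3: six reacting atoms at the saddle point. The step as drawn is `CS[C:9]([O:5][CH2:1][C:2](c1ccc([N+](=O)[O-])cc1)=[CH2:6])=[S:3]>>CS[C:9](=[O:5])[S:3][CH2:6][C:2](c1ccc([N+](=O)[O-])cc1)=[CH2:1]`. Without labels, the reactant is `C=C(COC(=S)SC)c1ccc([N+](=O)[O-])cc1` and the product is `C=C(CSC(=O)SC)c1ccc([N+](=O)[O-])cc1`. The step drawn here, read from left to right, is a concerted [3,3] rearrangement of an O-allylic thiono compound to the S-allylic thiolo compound.

In the reactant, C9 has three neighbours: S3, O5 and the sulfur atom of a methylsulfanyl group. S3 is joined by a double bond to C9 and carries no other group. O5 links C9 to the methylene carbon C1. C1 is joined to C2, and C2 carries a double bond to the terminal methylene carbon C6. C1, C2 and C6 make up the three-carbon allylic unit. Its middle carbon, C2, bears a para-nitrophenyl group, whose nitro group stands para to the point of attachment. C1 and C6 each carry two hydrogens and no substituent. The reacting atoms at the saddle point lie roughly as in the boat form of cyclohexane, not as in its chair form.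

One bond forms and one breaks between the labelled atoms. S3-C6 forms, joining the sulfur atom to the methylene terminus of the allylic unit. O5-C1 breaks, detaching the oxygen atom from that unit. In the same step, C9-O5 rises to a double bond and S3-C9 drops to a single bond, while C1-C2 rises to a double bond and C2-C6 drops to a single bond.

In the product, C9 is a carbonyl carbon: it has a double bond to O5 and single bonds to S3 and to the sulfur atom of the methylsulfanyl group. S3 now links C9 to the methylene carbon C6, C6 is joined to C2, and C2 carries a double bond to C1, which has become the terminal methylene carbon. C1 and C6 have thus exchanged roles. The para-nitrophenyl group remains on C2 and the methylsulfanyl group remains on C9, and the bonds within these two groups stay as drawn. Reactant and product are isomers: a carbon-sulfur double bond has been traded for a carbon-oxygen double bond, and a carbon-oxygen single bond for a carbon-sulfur single bond.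

At B3LYP-D3(BJ)/def2-SVP in the gas phase: electronic energies, counted from the minimum at the reactant end of the path; a bond's progress is the share made of its change in Wiberg bond order between the path's two ends. 23.8 kcal/mol up to the saddle point, -10.4 kcal/mol from end to end of the path. The saddle point has S3-C6 at 2.50 Å (bond order 0.36) and O5-C1 at 1.88 Å (bond order 0.44). On the mean the two forming and breaking bonds have come 45% of their way at the saddle point; the 205 steps of its class computed alike show a median of 42%, eight of ten between 40% and 44%: this step lies at the upper edge of that span, within a point of its end. Halved at the median of their reaction energies, -11.7 kcal/mol, these steps show a median of 41% at the saddle points of the more downhill half and of 43% in the other half: 2 points apart, the more downhill half the less far along, but step by step the tie is weak (a correlation of +0.47 between reaction energy and progress; under +0.50): in this class the two halves do not part clearly; this step is of the less downhill half. Its class beside two others computed alike, in the order of their median reaction energies; each gives that median and the median of how far the bonds have come at the saddle points: 104 steps of the kind a 1,5-electrocyclisation of a C-vinyl azomethine ylide: -41.0 kcal/mol, 31%; this step's own class, 205 steps: -11.7 kcal/mol, 42%; 46 steps of the kind a five-centre loss of nitrous acid from a nitroalkane: +17.8 kcal/mol, 61%. In 0 of every 100 steps of this step's class the bond that stands in S3-C6's place is further along at the saddle point than the one in O5-C1's, in 77 the other way round; in 23 the two are level or no call can be made; for this step no call can be made. Within 2 points of the median of this step's class: there lie eight of ten or more of its steps, and so much a next step of the class has to allow for.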